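`CCC[C:4]1=[CH:3][CH:6]=[CH:7][C@@H:9]1[B:5](C)C>>CCC[C:4]1=[CH:9][C@@H:7]([B:5](C)C)[CH:6]=[CH:3]1`

`C[B:5](C)[C@H:9]1[CH:7]=[CH:6][CH:3]=[C:4]1Br>>C[B:5](C)[C@@H:7]1[CH:9]=[C:4](Br)[CH:3]=[CH:6]1`

As drawn, from left to right, either reaction is a [1,5]-sigmatropic shift of a boryl group around a cyclopentadiene ring.

The single change between the two structures is the group on C4: the propyl member bears a propyl chain there, the bromo member a bromine atom. The rest of the two reactants is alike. Each is a cyclopentadiene with a dimethylboryl group. The ring has five carbon atoms and two carbon-carbon double bonds. Double bonds join C4 to C3 and C6 to C7, and the saturated ring carbon C9 carries a hydrogen atom and the boron atom B5, which bears two methyl groups. In both reactions B5-C7 forms and B5-C9 breaks. Within the ring, C9-C4 and C6-C3 each rise to a double bond, while C7-C6 and C3-C4 each drop to a single bond. The varied group stands on neither carbon that exchanges the bond to boron: C4 is bonded directly to C9, the atom that loses boron, and has no bond to C7, the atom that receives it. Each product is a cyclopentadiene with the dimethylboryl group on the saturated carbon C7, and double bonds join C4 to C9 and C3 to C6. The propyl chain or bromine atom remains on C4, and C9 lies between C4 and C7.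

Each structure is the one optimised in the gas phase, with the solvent model added by a single-point calculation; the kind of energy and the level stay the same throughout: electronic energy, at B3LYP-D3(BJ)/def2-SVP; the two barriers have the same kind of zero: the reactant at its lowest located minimum; which barrier is the lower is said only for gaps over 1.0 kcal/mol. In the gas phase one finds a barrier of 3.6 kcal/mol for the propyl member and of 4.7 kcal/mol for the bromo member, a gap of 1.1 kcal/mol with the propyl member as the lower. The propyl member comes to a barrier of 3.7 kcal/mol in a conductor-like polarizable continuum model of toluene, the bromo member to one of 4.8 kcal/mol; the gap is 1.1 kcal/mol, and the lower barrier is the propyl member's. Set against the gas phase, the conductor-like model of toluene moves the propyl member's barrier by +0.1 kcal/mol and the bromo member's by +0.1 kcal/mol; the gap, the bromo member's barrier less the propyl member's, stays at +1.1 kcal/mol: unchanged to the tenth. Taking the counted pairs of the class together, 71 pairs of 53 reactions, 0.1 kcal/mol is the median size of a barrier's move and 0.1 kcal/mol that of a gap's; eight of ten gaps move by 0.4 kcal/mol or less; the order that is called in the gas phase, in 45 pairs, stands in the conductor-like model of toluene in 42, is turned round in none and is too close to call in 3; this pair is among those counted. With a further pair of the class in view, the gap in the conductor-like model of toluene is usually found within 0.4 kcal/mol of the gap in the gas phase; a barrier's own median move, 0.1 kcal/mol, does not exceed a gap's 0.1 kcal/mol; what is counted is what the change of medium does to a pair's gap, not the error of the continuum model. The gap of this pair moves by 0.0 kcal/mol, which lies within the 0.4 kcal/mol that covers eight cases of ten; and the order stands: the lower barrier is the propyl member's in the gas phase and in the conductor-like model of toluene.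

How often such an estimate holds was counted on some computed cases of the class; for further cases it may hold less often.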